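Study notes on a cycloaddition with two orientations. Start with what is on the reacting atoms. The alkene `C[C:5](C1CCCC1)=[CH2:7]` has two quite different ends: C5 carries a methyl group and a cyclopentyl ring, while C7 is a methylene end with two hydrogens and no carbon substituent. The partner `[N-:8]=[N+:9]=[O:2]` is an open chain of three atoms: O2 at one end, N9 in the middle with the formal plus charge, and N8 at the other end with the formal minus charge.

The two chain ends have to bond to the two alkene carbons, and there are two ways to pair them. One way joins N8 to C5 and O2 to C7: `[N-:8]=[N+:9]=[O:2].C[C:5](C1CCCC1)=[CH2:7]>>C[C@:5]1(C2CCCC2)[N:8]=[N:9][O:2][CH2:7]1`. This is the substituted carbon at nitrogen path, and its new bonds are N8-C5 and O2-C7. The other way swaps the pairing: `[N-:8]=[N+:9]=[O:2].C[C:5](C1CCCC1)=[CH2:7]>>C[C@:5]1(C2CCCC2)[O:2][N:9]=[N:8][CH2:7]1`. This is the substituted carbon at oxygen path, and its new bonds are O2-C5 and N8-C7. The product here is `C[C@@:5]1(C2CCCC2)[CH2:7][N:8]=[N:9][O:2]1`, against `C[C@@:5]1(C2CCCC2)[CH2:7][O:2][N:9]=[N:8]1` for the rival. On both paths O2-N9 drops to a single bond, and C5-C7 drops to a single bond.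

What would one guess from the drawings alone? The forecaster reasoned that the occupied pi orbital of the alkene would mainly interact with the empty orbital of the three-atom partner. It expected the occupied orbital to have its larger lobe on C7. It also expected the empty orbital to be concentrated on N8. The forecaster reasoned that C7 should bond to N8 and that positive charge would then gather at C5 beside its two alkyl groups. O2 would then close onto C5. The forecaster argued that the reverse orientation would fight both the orbital match and that charge distribution. The forecaster expected that the substituted carbon at oxygen path would have the lower barrier. The forecaster also reasoned that the partner was not strongly polarized and that the alkyl groups would activate the alkene only moderately, and it guessed a gap to match.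

Now the energies: what follows is electronic energy at ωB97M-V/def2-TZVP on geometries from B3LYP-D3(BJ)/def2-SVP in the gas phase, with each barrier counted from the separated molecules, wherever nothing else is named. The blind forecast that the substituted carbon at oxygen path would have the lower barrier holds: the barrier in electronic energy above the separated molecules at ωB97M-V/def2-TZVP//B3LYP-D3(BJ)/def2-SVP in the gas phase on the substituted carbon at oxygen path, 27.1 kcal/mol, is lower than that on the substituted carbon at nitrogen path, 29.2 kcal/mol. Regarding the size of the gap, the blind forecast of 2.5 kcal/mol for the gap by which the substituted carbon at oxygen path would lie below the other, both barriers taken in electronic energy above the separated molecules at ωB97M-V/def2-TZVP//B3LYP-D3(BJ)/def2-SVP in the gas phase, came out 0.4 kcal/mol too large, which counts as a hit.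

Next, the saddle points themselves. At both of them the reacting atoms form a ring of five atoms. The optimised structure on one side shows lengths of 2.08 Å for O2-C7 and 2.04 Å for N8-C5 at the transition state of the substituted carbon at nitrogen path. Its rival has lengths of 2.16 Å for O2-C5 and 2.01 Å for N8-C7 at the transition state of the substituted carbon at oxygen path.

Back to the two barriers side by side: the barrier in electronic energy above the separated molecules at ωB97M-V/def2-TZVP//B3LYP-D3(BJ)/def2-SVP in the gas phase of the substituted carbon at nitrogen path lies 2.1 kcal/mol above that of the substituted carbon at oxygen path. The substituted carbon at oxygen path is favoured over the substituted carbon at nitrogen path, of the paths computed.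

What sets the two saddle points apart? The bond orders are of Wiberg's kind, in the IAO basis and the charges are IAO charges, at B3LYP-D3(BJ)/def2-SVP. Position along the path comes first: the transition state of the substituted carbon at oxygen path is early. On the other side, the transition state of the substituted carbon at nitrogen path is central.

Then the chain ends. At the oxygen atom, the charge on O2 at the transition state of the substituted carbon at oxygen path, -0.32 e, is more negative than that at the transition state of the substituted carbon at nitrogen path, -0.29 e. At the terminal nitrogen, the charge on N8 at the transition state of the substituted carbon at oxygen path, -0.16 e, and that at the transition state of the substituted carbon at nitrogen path, -0.18 e, are about the same.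

The alkene carbons are worth writing down too. One saddle point carries a charge of 0.10 e on C5 at the transition state of the substituted carbon at oxygen path, next to a charge of -0.28 e on C7. The other carries a charge of 0.05 e on C5 at the transition state of the substituted carbon at nitrogen path, next to a charge of -0.22 e on C7.

Turning to the two rings on the product side, the reaction energy in electronic energy between the separate, relaxed molecules of the two sides at ωB97M-V/def2-TZVP//B3LYP-D3(BJ)/def2-SVP in the gas phase on the substituted carbon at nitrogen path, -13.9 kcal/mol, is higher than that on the substituted carbon at oxygen path, -15.0 kcal/mol.

One last pair of barriers to keep beside the first: the barrier in electronic energy above the separated molecules at B3LYP-D3(BJ)/def2-SVP in the gas phase on the substituted carbon at nitrogen path, 23.8 kcal/mol, is higher than that on the substituted carbon at oxygen path, 21.2 kcal/mol.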